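`Cl[C:6]([CH:4]=[CH2:8])=[CH2:1].CO/[CH:9]=[CH:5]/C=O>>CO[C@@H:9]1[CH2:1][C:6](Cl)=[CH:4][CH2:8][C@H:5]1C=O`

`Cl[C:6]([CH:4]=[CH2:8])=[CH2:1].CC/[CH:9]=[CH:5]/C=O>>CC[C@@H:9]1[CH2:1][C:6](Cl)=[CH:4][CH2:8][C@H:5]1C=O`

As drawn, from left to right, either reaction is a Diels-Alder reaction.

The single change between the two structures stands on C9: the methoxy member carries a methoxy group there, attached through its oxygen, and the ethyl member an ethyl group. C9 gains a bond in the drawn reaction, so the varied group sits directly on a reacting carbon. Everything else is common to both members. One molecule is a butadiene with chlorine on C6, its four-carbon chain running C1, C6, C4, C8. The other is an unsaturated aldehyde whose double bond joins C5 and C9, with the formyl group on C5, drawn on the opposite side of that bond from the group on C9. Two bonds form, C8-C5 and C1-C9, and no bond breaks outright. C6-C1, C8-C4 and C5-C9 each drops to a single bond, and C4-C6 rises to a double bond. The products are six-membered carbocycles, the ring running C9, C1, C6, C4, C8, C5. Chlorine remains on C6, and the formyl group on C5, next to the substituted C9. C5 and C9 are stereocentres as drawn.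

Either member's barrier starts from the separated molecules; the energies in both media rest on the geometries optimised in the gas phase; every barrier below is an electronic energy at B3LYP-D3(BJ)/def2-SVP; which barrier is the lower is said only for gaps over 1.0 kcal/mol. The members are compared by their endo transition states, and the exo ones are left out.

In the gas phase the calculation gives 18.3 kcal/mol for the methoxy member and 12.6 kcal/mol for the ethyl member; the ethyl member's is the lower by 5.7 kcal/mol.

The methoxy member comes to a barrier of 18.6 kcal/mol in a conductor-like polarizable continuum model of acetonitrile, the ethyl member to one of 12.5 kcal/mol: the two lie 6.1 kcal/mol apart, and the ethyl member has the lower barrier.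

The change from the gas phase to the conductor-like model of acetonitrile moves the methoxy member's barrier by +0.3 kcal/mol and the ethyl member's by -0.1 kcal/mol; with its sign, as the ethyl member's barrier less the methoxy member's, the gap reads -5.7 kcal/mol and then -6.1 kcal/mol: a move of 0.4 kcal/mol.

Among 3,459 counted pairs that 3,704 reactions of the class form, 0.8 kcal/mol is the median size of a barrier's move and 0.4 kcal/mol that of a gap's; eight of ten gaps move by 1.0 kcal/mol or less; 2,014 of the pairs have a gap that is called in the gas phase: in the conductor-like model of acetonitrile the order is kept in 1,714 of these, turned round in 3 and too close to call in 297; the count takes in this pair too.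

For a further pair of this class, the gap in the gas phase stands for the gap in the conductor-like model of acetonitrile, give or take 1.0 kcal/mol in eight cases of ten; a single barrier is another matter: its median move, 0.8 kcal/mol, is at least twice the gap's, 0.4 kcal/mol; what is counted is what the change of medium does to a pair's gap, not the error of the continuum model.

Worked on this pair: a move of 0.4 kcal/mol, within the allowance of 1.0 kcal/mol; the ethyl member has the lower barrier in the gas phase and in the conductor-like model of acetonitrile alike: the order holds.

How often such an estimate holds was counted on some computed cases of the class; for further cases it may hold less often.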